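Exam question: starting from `Cl/[CH:9]=[CH:7]/[CH:8]=[CH2:4]` and `CC(C)C(=O)[CH:3]=[CH2:1]`, which bonds change on each rival path to the six-membered ring, and what does the calculation give for each transition state and barrier?

Two new carbon-carbon bonds have to be made, and no bond breaks. They link C4 and C9, the ends of the diene that carries the chlorine on C9, to C1 and C3, the two carbons of the double bond in the ketone, with the carbonyl group on C3. Each of C4-C8, C7-C9 and C3-C1 drops to a single bond, and C8-C7 rises to a double bond.

The fork lies in the pairing of these four atoms. In the meta pairing, drawn as `Cl/[CH:9]=[CH:7]/[CH:8]=[CH2:4].CC(C)C(=O)[CH:3]=[CH2:1]>>CC(C)C(=O)[C@H:3]1[CH2:4][CH:8]=[CH:7][C@H:9](Cl)[CH2:1]1`, C4-C3 forms and C9-C1 forms. In the ortho pairing, drawn as `Cl/[CH:9]=[CH:7]/[CH:8]=[CH2:4].CC(C)C(=O)[CH:3]=[CH2:1]>>CC(C)C(=O)[C@H:3]1[C@@H:9](Cl)[CH:7]=[CH:8][CH2:4][CH2:1]1`, C4-C1 forms and C9-C3 forms. Each pairing goes by two names, exo and endo. Within a pairing the new bonds are the same, and the products differ in configuration at C3: `CC(C)C(=O)[C@H:3]1[CH2:4][CH:8]=[CH:7][C@H:9](Cl)[CH2:1]1` beside `CC(C)C(=O)[C@@H:3]1[CH2:4][CH:8]=[CH:7][C@H:9](Cl)[CH2:1]1` for meta, `CC(C)C(=O)[C@H:3]1[CH2:1][CH2:4][CH:8]=[CH:7][C@@H:9]1Cl` beside `CC(C)C(=O)[C@@H:3]1[CH2:1][CH2:4][CH:8]=[CH:7][C@@H:9]1Cl` for ortho. On all four paths the reacting atoms form a ring of six atoms at the transition state, and the carbonyl group is s-cis, with its oxygen on the same side of its bond to C3 as the double bond between C3 and C1.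

Three questions are open. What lengths do the new bonds have at each transition state? How far has each of them come? What barrier does each path show, and can the four be told apart?

Bond orders are Wiberg bond orders in the IAO basis, at B3LYP-D3(BJ)/def2-SVP.

Take the meta pairing under its exo name, where the optimised structure has lengths of 2.42 Å for C4-C3 and 2.10 Å for C9-C1 at the transition state of the exo meta path. Here C4-C3 has made 28% of its change in bond order, and C9-C1 has made 42% of its change in bond order. The ortho pairing under its endo name has lengths of 2.03 Å for C4-C1 and 2.59 Å for C9-C3 at the transition state of the endo ortho path. Here C4-C1 has made 48% of its change in bond order, and C9-C3 has made 21% of its change in bond order. Back in the meta pairing, the endo name brings lengths of 2.42 Å for C4-C3 and 2.11 Å for C9-C1 at the transition state of the endo meta path. Here C4-C3 has made 27% of its change in bond order, and C9-C1 has made 42% of its change in bond order. The ortho pairing under its exo name has lengths of 2.05 Å for C4-C1 and 2.54 Å for C9-C3 at the transition state of the exo ortho path. Here C4-C1 has made 46% of its change in bond order, and C9-C3 has made 23% of its change in bond order. Where do these structures stand on their paths? The transition state is early in all four paths.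

Now the energies. The setting, unless another is named: electronic energy, ωB97M-V/def2-TZVP//B3LYP-D3(BJ)/def2-SVP, the gas phase, with a barrier measured from the separated molecules. The calculation assigns a barrier of 16.2 kcal/mol in electronic energy above the separated molecules at ωB97M-V/def2-TZVP//B3LYP-D3(BJ)/def2-SVP in the gas phase on the exo meta path. Beside it stands a barrier of 14.5 kcal/mol in electronic energy above the separated molecules at ωB97M-V/def2-TZVP//B3LYP-D3(BJ)/def2-SVP in the gas phase on the endo ortho path. The computed structures also show a barrier of 15.8 kcal/mol in electronic energy above the separated molecules at ωB97M-V/def2-TZVP//B3LYP-D3(BJ)/def2-SVP in the gas phase on the endo meta path. The fourth entry is a barrier of 14.9 kcal/mol in electronic energy above the separated molecules at ωB97M-V/def2-TZVP//B3LYP-D3(BJ)/def2-SVP in the gas phase on the exo ortho path.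

Can the two ortho paths be separated? The barrier in electronic energy above the separated molecules at ωB97M-V/def2-TZVP//B3LYP-D3(BJ)/def2-SVP in the gas phase of the endo ortho path and that of the exo ortho path lie 0.4 kcal/mol apart, which counts as about the same. For this pair, the endo ortho path and the exo ortho path lie too close to name a winner. And the two meta paths? The barrier in electronic energy above the separated molecules at ωB97M-V/def2-TZVP//B3LYP-D3(BJ)/def2-SVP in the gas phase on the endo meta path, 15.8 kcal/mol, and that on the exo meta path, 16.2 kcal/mol, are about the same. Across the pairings, the barrier in electronic energy above the separated molecules at ωB97M-V/def2-TZVP//B3LYP-D3(BJ)/def2-SVP in the gas phase on the exo meta path, 16.2 kcal/mol, is higher than that on the exo ortho path, 14.9 kcal/mol. Under the endo name and across the pairings, from the endo meta path to the endo ortho path the barrier in electronic energy above the separated molecules at ωB97M-V/def2-TZVP//B3LYP-D3(BJ)/def2-SVP in the gas phase goes down by 1.3 kcal/mol, from 15.8 kcal/mol to 14.5 kcal/mol. The four barriers span a range of 1.7 kcal/mol between the lowest and the highest value of the barrier in electronic energy above the separated molecules at ωB97M-V/def2-TZVP//B3LYP-D3(BJ)/def2-SVP in the gas phase in the series.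

What sets the transition states apart in their geometry? In the ortho pairing, C4-C1 at the transition state of the endo ortho path, 2.03 Å, is shorter than C9-C3, 2.59 Å, and C4-C1 is further along than C9-C3 at the transition state of the endo ortho path. Under the exo name, C9-C3 at the transition state of the exo ortho path, 2.54 Å, is longer than C4-C1, 2.05 Å, and C4-C1 is further along than C9-C3 at the transition state of the exo ortho path. In the meta pairing, C4-C3 at the transition state of the exo meta path, 2.42 Å, is longer than C9-C1, 2.10 Å, and C9-C1 at the transition state of the endo meta path, 2.11 Å, is shorter than C4-C3, 2.42 Å.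

And the products of the four paths? In rising order of the reaction energy in electronic energy between the separate, relaxed molecules of the two sides at ωB97M-V/def2-TZVP//B3LYP-D3(BJ)/def2-SVP in the gas phase: the exo meta path, -48.9 kcal/mol, and the exo ortho path, -48.7 kcal/mol, about the same; the endo ortho path, -47.3 kcal/mol, and the endo meta path, -47.2 kcal/mol, about the same.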